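Question: by what path, and over what barrier, does this compound close a ring in the step `C[C:5](=[O:2])/[C:9](N)=[C:4](/N)C[CH3:7]>>C/[C:5]([OH:2])=[C:9](\N)[C:4]1(N)C[CH2:7]1`?

The answer starts from the drawn atoms. C4 and C9 are joined by a double bond, and each of them carries an amino group. C4 also carries an ethyl group, and C7 is the terminal carbon of that ethyl group. C7 has three hydrogens, and H7 is the one that moves. C9 also carries the carbonyl carbon C5, which holds O2 and a methyl group. Two bonds form, C4-C7 and O2-H7, and one breaks, C7-H7. C5-O2 drops to a single bond, C9-C5 rises to a double bond and C4-C9 drops to a single bond. The product as drawn holds a three-membered carbon ring, made of C4, C7 and the carbon between them, and it has a hydroxy group on C5. At the transition state O2, C5, C9, C4, C7 and H7 make up a ring of six atoms.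

From the structures one would expect a hard step. The forecaster reasoned that H7 would sit in a strong bond on an unactivated carbon. The forecaster thought that no neighbouring acceptor would loosen that bond. It reasoned that the amino groups would feed electron density through C4 and C9 into O2 (mistakenly for the one on C9, as only the one on C4 is conjugated through to O2), and that O2 would then be a reasonable proton acceptor. C4 was thought to take on some electrophilic, iminium-like character. The hydrogen should move as a proton, while the electron pair left on C7 should reach for C4. The forecaster concluded that O2-H7 would form ahead of C4-C7. A free carbanion at C7 would have nothing to hold it, so the forecaster expected no intermediate and a path in a single stage. The forecaster judged that the step would be uphill, since a conjugated starting material would give way to a new three-membered ring and an enol. An uphill step should have a late transition state. The forecaster reasoned that the transition state would need a bicyclic geometry. It argued that this geometry, the strong bond at C7, the new ring and the uphill balance would all push the barrier up.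

Now the calculation. Energies are given in electronic energy at B3LYP-D3(BJ)/def2-SVP in the gas phase, unless something else is named, and a barrier is counted from the minimum at the reactant end of the path. The bond orders are of Wiberg's kind, in the IAO basis and the charges are IAO charges.

The molecule has three distances to watch, those of C4-C7, O2-H7 and C7-H7. At 1% of the stretch of the path in which the bonds change the electronic energy at B3LYP-D3(BJ)/def2-SVP in the gas phase is 19.1 kcal/mol above the minimum at the reactant end of the path, with C4-C7 at 2.27 Å (bond order 0.03), O2-H7 at 1.75 Å (0.06), C7-H7 at 1.09 Å (0.89).

Where does the transition state lie? The transition state comes at 50% of the stretch of the path in which the bonds change. How far have the bonds come there? At 50% of the stretch of the path in which the bonds change the electronic energy at B3LYP-D3(BJ)/def2-SVP in the gas phase is 58.5 kcal/mol above the minimum at the reactant end of the path, with C4-C7 at 2.03 Å (bond order 0.47), O2-H7 at 1.02 Å (0.70), C7-H7 at 1.79 Å (0.15). The calculation gives a 58.5 kcal/mol barrier in electronic energy above the minimum at the reactant end of the path at B3LYP-D3(BJ)/def2-SVP in the gas phase. Beside it stands a 58.9 kcal/mol barrier in electronic energy above the minimum at the reactant end of the path at ωB97M-V/def2-TZVP//B3LYP-D3(BJ)/def2-SVP in the gas phase. On the height of the climb, the blind forecast of 62.0 kcal/mol for the barrier in electronic energy above the minimum at the reactant end of the path at B3LYP-D3(BJ)/def2-SVP in the gas phase lies 3.5 kcal/mol over the calculated value. The blind forecast that the transition state would be late holds: judged by how far the bond changes have come, the transition state is late.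

Do the bonds change together or one after the other? The forecast that O2-H7 would change before C4-C7 along the path holds: along the path C4-C7 lags behind O2-H7. Along the path C4-C7 lags behind C7-H7. The three bonds can be set side by side: C7-H7 is half changed at 25% of the stretch of the path in which the bonds change; O2-H7 is half changed at 26% of that stretch; C4-C7 is half changed at 50% of that stretch. The saddle point itself can be read the same way: at the transition state, O2-H7 is further along than C4-C7, and at the transition state, C7-H7 is further along than C4-C7. Then the overall form of the path: the blind forecast that the path would run in one stage holds: the path runs in one stage.

The next place to look is the new ring. At 99% of the stretch of the path in which the bonds change the electronic energy at B3LYP-D3(BJ)/def2-SVP in the gas phase is 47.9 kcal/mol above the minimum at the reactant end of the path, with C4-C7 at 1.62 Å (bond order 0.88), O2-H7 at 0.97 Å (0.81), C7-H7 at 2.02 Å (0.03). At 99% of that stretch the path is not yet at its end: the energy there lies 8.7 kcal/mol above the minimum at the product end of the path. For the whole step the calculation gives a reaction energy in electronic energy between the minima at the two ends of the path at B3LYP-D3(BJ)/def2-SVP in the gas phase that comes to 39.2 kcal/mol.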